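Both reactions join a diene to acrolein, `[CH2:1]=[CH:4]C=O`. One diene is `[CH2:8]=[CH:2][C:6](=[CH2:3])S(C)(=O)=O`, which carries a methylsulfonyl group on C6. The other is `[CH2:8]=[CH:2][C:6](=[CH2:3])CC`, which carries an ethyl group on the same atom. C6 is an inner carbon of the diene and gains no new bond, but it stands next to C3, one of the two diene ends. The other end is C8. Two bonds form, C3-C1 and C8-C4, and the reacting atoms make a ring of six atoms in an endo transition state, with acrolein's carbonyl group s-cis to the C4-C1 double bond. C2-C6 rises to a double bond, while C8-C2, C6-C3 and C4-C1 each drop to a single bond.

What should the change on C6 do? The forecaster reasoned that an electron-poor dienophile wants an electron-rich diene. The ethyl group should feed density into the diene and make it the better partner. The methylsulfonyl group should pull density out of the frontier orbital that must meet the dienophile, and that should leave a mismatched pair. The forecaster concluded that the ethyl member would have the lower barrier, and it also guessed the size of the gap between the members.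

The level is ωB97M-V/def2-TZVP//B3LYP-D3(BJ)/def2-SVP in the gas phase and the energies are given in electronic energy, unless something else is named; a barrier is counted from the separated molecules. The blind forecast that the ethyl member would have the lower barrier does not hold: the barrier in electronic energy above the separated molecules at ωB97M-V/def2-TZVP//B3LYP-D3(BJ)/def2-SVP in the gas phase for the methylsulfonyl member, 13.2 kcal/mol, is lower than that for the ethyl member, 15.7 kcal/mol. As for the size of the gap, the blind forecast of 3.0 kcal/mol for the gap by which the ethyl member would lie below the other, both barriers taken in electronic energy above the separated molecules at ωB97M-V/def2-TZVP//B3LYP-D3(BJ)/def2-SVP in the gas phase, came out 5.5 kcal/mol too large. Going from the one member to the other, the barrier in electronic energy above the separated molecules at ωB97M-V/def2-TZVP//B3LYP-D3(BJ)/def2-SVP in the gas phase of the ethyl member lies 2.5 kcal/mol above that of the methylsulfonyl member.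

What do the two transition states look like? The group on C6 stands one bond from C3, and the next bond to ask about is C3-C1, then C8-C4. The bond orders are of Wiberg's kind, in the IAO basis, at B3LYP-D3(BJ)/def2-SVP. The two members are about the same in the C3-C1 distance, the share of its change in bond order that C8-C4 has made and the share of its change in bond order that C3-C1 has made, all at the transition state.

How do the two forming bonds compare within each member? C8-C4 at the transition state of the methylsulfonyl member, 2.55 Å, is longer than C3-C1, 2.10 Å, and at the transition state of the methylsulfonyl member, C3-C1 is further along than C8-C4. C3-C1 at the transition state of the ethyl member, 2.10 Å, is shorter than C8-C4, 2.58 Å, and at the transition state of the ethyl member, C8-C4 is less advanced than C3-C1. For the position along the path, the transition state is early in both members.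

Where does each step end? The products are `CS(=O)(=O)[C:6]1=[CH:2][CH2:8][C@@H:4](C=O)[CH2:1][CH2:3]1` and `CC[C:6]1=[CH:2][CH2:8][C@H:4](C=O)[CH2:1][CH2:3]1`, each with a ring of six carbons that keeps the group on C6. The reaction energy in electronic energy between the separate, relaxed molecules of the two sides at ωB97M-V/def2-TZVP//B3LYP-D3(BJ)/def2-SVP in the gas phase for the methylsulfonyl member, -49.6 kcal/mol, is lower than that for the ethyl member, -45.8 kcal/mol.

And the barriers at the geometry's own level? The barrier in electronic energy above the separated molecules at B3LYP-D3(BJ)/def2-SVP in the gas phase for the ethyl member, 7.3 kcal/mol, is higher than that for the methylsulfonyl member, 5.5 kcal/mol.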